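Reading this as someone who makes molecules, I start from the drawing: `COC[C:6]1=[CH:2][CH:4]=[CH:1][C@H:3]1[SiH3:8]`. The molecule is a five-membered carbon ring with two double bonds in it. C6-C2 and C4-C1 are the bonds drawn double. C3 is the one ring carbon with four single bonds, and it carries the silyl group and a hydrogen. C3 has two ring neighbours, and they do not look alike. C6 carries the methoxymethyl group and no hydrogen. C1 carries a hydrogen and nothing else. The silyl group can shift from C3 to either of these neighbours, and that is the fork.

Path 2 goes to the substituted neighbour: `COC[C:6]1=[CH:2][CH:4]=[CH:1][C@H:3]1[SiH3:8]>>COC[C@:6]1([SiH3:8])[CH:2]=[CH:4][CH:1]=[CH:3]1`. Si8-C6 forms and Si8-C3 breaks. In the drawn product, `COC[C:6]1([SiH3:8])[CH:2]=[CH:4][CH:1]=[CH:3]1`, C6 carries both the silyl group and the methoxymethyl group. The double bonds move round the ring as well: C3-C1 and C2-C4 rise to a double bond, while C6-C2 and C4-C1 drop to a single bond.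

Path 1 goes to the other neighbour: `COC[C:6]1=[CH:2][CH:4]=[CH:1][C@H:3]1[SiH3:8]>>COC[C:6]1=[CH:3][C@H:1]([SiH3:8])[CH:4]=[CH:2]1`. Si8-C1 forms and Si8-C3 breaks. In the drawn product, `COC[C:6]1=[CH:3][C@H:1]([SiH3:8])[CH:4]=[CH:2]1`, C1 carries the silyl group and a hydrogen, and the methoxymethyl group stays on C6 as a substituent on a double bond. Here C3-C6 and C4-C2 rise to a double bond, while C1-C4 and C2-C6 drop to a single bond.

Both paths therefore lose the same bond to silicon and make a new one to a different carbon. That leaves three things open. How far has the silicon travelled at each transition state? How high is each barrier? And what tells the two transition states apart?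

By bond order is meant the Wiberg bond order in the IAO basis, by charge the IAO charge, at B3LYP-D3(BJ)/def2-SVP. How far has the silicon moved from C3 toward C6? Si8-C3 at the transition state of path 2, 2.15 Å, is shorter than Si8-C6, 2.19 Å. In terms of progress, at the transition state of path 2, Si8-C3 and Si8-C6 are about equally far along. And how far has it moved from C3 toward C1? Si8-C1 at the transition state of path 1, 2.14 Å, and Si8-C3, 2.16 Å, are about the same. Placed along the reaction coordinate, the transition state is central in both paths.

Now the heights, which is what a person planning a reaction wants to see. Energies are given in electronic energy at ωB97M-V/def2-TZVP//B3LYP-D3(BJ)/def2-SVP in the gas phase and a barrier is counted from the reactant at its lowest located minimum, unless something else is named. Both paths leave from the same structure, which lets the two barriers stand side by side. In the calculation, from path 1 to path 2 the barrier in electronic energy above the reactant at its lowest located minimum at ωB97M-V/def2-TZVP//B3LYP-D3(BJ)/def2-SVP in the gas phase goes down by 1.4 kcal/mol, from 13.5 kcal/mol to 12.1 kcal/mol. On that comparison, path 2 is favoured over path 1, of the paths computed.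

What tells the two transition states apart? The two paths are about the same in the Si8-C3 distance, the charge on Si8 and the charge on C3, all at the transition state. The atom to look at next is the carbon taking up the silicon, C6 on one path and C1 on the other. Path 2 has -0.09 e on C6 at the transition state of path 2, and path 1 has -0.25 e on C1 at the transition state of path 1.

Where do the two products stand against the reactant? The reaction energy in electronic energy between the reactant and the product, each at its lowest located minimum at ωB97M-V/def2-TZVP//B3LYP-D3(BJ)/def2-SVP in the gas phase on path 2, 2.1 kcal/mol, is higher than that on path 1, 0.2 kcal/mol.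

The structures themselves come from a second method, and there the barrier in electronic energy above the reactant at its lowest located minimum at B3LYP-D3(BJ)/def2-SVP in the gas phase on path 1, 15.7 kcal/mol, is higher than that on path 2, 13.9 kcal/mol.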